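On seeing the structures, the forecaster thought of a swap of partners among four atoms. The reactant is `C[N:2](N)[C:3](=O)C[NH:1][C:6](=O)O`, and the products are `O=[C:3]1C[NH:1]1` and `C[N:2](N)[C:6](=O)O`. Read off the drawings, N1-C6 breaks and N2-C3 breaks, while N1-C3 forms and N2-C6 forms. The product that holds N1 and C3 is a ring of three atoms as drawn.

What would such a swap cost? The forecaster reasoned that a small cyclic array of reacting atoms would be costly and would have no helpful orbital arrangement. It reasoned that both nitrogens would have their lone pairs tied up with neighbouring carbonyl groups, so they should be poor nucleophiles. The forecaster thought that this conjugation would have to be given up by twisting. It also expected the small lactam product to be costly to make, with no proton relay to help. From all this the forecaster expected a barrier standing clear of the energy of the products.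

What should the transition state look like? The forecaster argued that a step with so costly a product should have a transition state that looks like the product, so it guessed a late one. It expected the small ring to be largely closed there, so that N1-C3 should be only somewhat longer than a ring single bond. The forecaster pictured N2 moving from C3 toward C6, and it expected N2-C3 to be stretched to the point of being mostly broken.

The saddle point and the energies are the RGD1 data set's: electronic energies at B3LYP-D3/TZVP in the gas phase, each side as the set optimised it, each molecule on its own. The set assigned the saddle point to this reaction with a trained classifier and reports no path followed from it at a DFT level. Bond orders (Wiberg, IAO basis) and IAO charges are ours, at B3LYP-D3(BJ)/def2-SVP on the set's geometries.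

How close are N1 and C3 at the saddle point? The optimised structure has an N1-C3 distance of 1.56 Å at the transition state, with a bond order of 0.71 for N1-C3. On this closing contact, the forecast of 1.55 Å for N1-C3 came out 0.01 Å too short, which counts as a hit.

What of the bond from C3 to the hydrazide nitrogen? Here the calculation finds an N2-C3 distance of 1.69 Å and a bond order of 0.61 for N2-C3. The forecast of 2.20 Å for N2-C3 came out 0.51 Å too long.

The other two sides of the ring of four reacting atoms complete the geometry. The saddle point shows an N2-C6 distance of 1.56 Å and an N1-C6 distance of 1.93 Å. Set side by side, N2-C3 at the transition state, 1.69 Å, is shorter than N1-C6, 1.93 Å.

How far has each bond come in bond order? For the two forming bonds, N2-C6 has made 66% of its change in bond order at the transition state, and N1-C3 has made 60% of its change in bond order. For the two breaking bonds, N1-C6 has made 67% of its change in bond order, and N2-C3 has made 48% of its change in bond order. Over the whole set, the four forming and breaking bonds have made 60% of their change in bond order on average, and the structure has a synchronicity of 0.93 at the transition state. As to where the saddle point stands between the two sides, the blind forecast that the transition state would be late holds: the transition state is late.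

How do the two sides compare in energy? The computed result is a reaction energy that comes to 54.9 kcal/mol. For the way back there is a reverse barrier above the separate products that comes to 28.9 kcal/mol.

How high is the forward climb? The saddle point stands at a barrier above the reactant that comes to 83.8 kcal/mol. For this height, the blind forecast of 85.0 kcal/mol for the barrier came out 1.2 kcal/mol too high, which counts as a hit.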